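The forecaster thought of a very reactive ylide on seeing `CC(C)(C)[C:2]#[N+:9][CH2-:4].CS[C:7]#[CH:1]>>CS[C:7]1=[CH:1][C:2](C(C)(C)C)=[N:9][CH2:4]1`. The step drawn here, read from left to right, is a 1,3-dipolar cycloaddition of a nitrile ylide to an alkyne. Partner A is `[CH2-:4][N+:9]#[C:2]C(C)(C)C`, which bears C2, C4 and N9, and partner B is `[CH:1]#[C:7]SC`, which bears C1 and C7.

Read the drawing the way one reads a scheme at the start of a project. In partner A, N9 sits between C2, which carries the tert-butyl group, and C4, the methylene end. In partner B, C7 carries the methylthio group through its sulfur, and C1 is the terminal alkyne carbon with its one hydrogen. Two bonds form, C2-C1 and C4-C7, and the product ring has five atoms: C1, C2, N9, C4 and C7. In that ring C1 and C7 are joined by a double bond, and so are C2 and N9.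

The forecaster reasoned that partner A would have high-lying frontier orbitals and should react readily. The forecaster argued that the lone pairs on sulfur would push up the filled orbital of partner B. The main contact should then run from that filled orbital into the empty orbital of partner A. The forecaster expected the big lobe of the empty orbital on C2. It reasoned that the big lobe of the filled orbital would sit on C1. The forecaster concluded that C2-C1 should be the shorter new bond at the transition state, and that C4-C7 should stay long. The sulfur on C7 should also discourage early bonding there. The forecaster judged that strong new bonds replacing pi bonds in a high-energy dipole should release a great deal of energy. It concluded that the transition state should come early, with both new bonds still beyond bonding range. The forecast would thus come down to a figure for the barrier, a figure for each new bond and an early transition state.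

Now the computed structures, starting with the new bonds. The path runs in one stage. The optimised saddle point has C2-C1 at 2.39 Å at the transition state, set against C2-C1 at 1.48 Å at the product end of the path. The blind forecast of 2.25 Å for C2-C1 at the transition state was 0.14 Å too short, which counts as a hit. On the methylene side the geometry shows C4-C7 at 2.68 Å, set against C4-C7 at 1.51 Å at the product end of the path. The blind forecast of 2.55 Å for C4-C7 at the transition state was 0.13 Å too short, which counts as a hit.

How far have the bonds come at that point? By bond order is meant the Wiberg bond order in the IAO basis, by charge the IAO charge, at B3LYP-D3(BJ)/def2-SVP. The new bonds stand at a bond order of 0.22 for C2-C1 at the transition state and a bond order of 0.15 for C4-C7. Among the bonds already present in the partners, the structure has a bond order of 2.11 for C2-N9, a bond order of 2.57 for C1-C7 and a bond order of 1.49 for C4-N9. C2-C1 has made 18% of its change in bond order, and C4-C7 has made 14% of its change in bond order. Put as one figure, the two forming bonds have made 16% of their change in bond order on average. The blind forecast that the transition state would be early holds: the saddle point is early. Charge moves between the molecules as well: partner A has given up 0.15 e of charge at the transition state, and partner B has taken up 0.15 e of charge at the transition state. By these charges, the forecaster's guess that the main donation would run from partner B into partner A does not hold.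

Next come the energies, beginning with the price of getting each molecule into shape. Here the level is B3LYP-D3(BJ)/def2-TZVP//B3LYP-D3(BJ)/def2-SVP in the gas phase, energies are told in electronic energy and a barrier is measured from the separated molecules, save where something else is named. Partner A needs 7.2 kcal/mol of electronic energy to distort partner A into its transition-state shape at B3LYP-D3(BJ)/def2-SVP in the gas phase. Partner B needs 5.0 kcal/mol of electronic energy to distort partner B into its transition-state shape at B3LYP-D3(BJ)/def2-SVP in the gas phase. Against these costs stands an electronic interaction energy of -10.9 kcal/mol between the two distorted partners at the transition state at B3LYP-D3(BJ)/def2-SVP in the gas phase. For the whole step the calculation gives a -91.2 kcal/mol reaction energy in electronic energy between the separate, relaxed molecules of the two sides at B3LYP-D3(BJ)/def2-TZVP//B3LYP-D3(BJ)/def2-SVP in the gas phase.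

The climb itself is what a chemist planning this step wants to see. Level after level on the same structures (the saddle point and the minima on both sides, from B3LYP-D3(BJ)/def2-SVP), the barrier in electronic energy above the separated molecules in the gas phase reads 2.5 kcal/mol at M06-2X/6-31G(d), 5.1 kcal/mol at ωB97X-D/6-311+G(d,p) and 2.9 kcal/mol at B3LYP-D3(BJ)/def2-TZVP. The blind forecast of 12.0 kcal/mol for the barrier in electronic energy above the separated molecules at B3LYP-D3(BJ)/def2-TZVP//B3LYP-D3(BJ)/def2-SVP in the gas phase was 9.1 kcal/mol too high. With the geometries unchanged, a better level, ωB97M-V/def2-TZVP, gives this step a reaction energy of -100.0 kcal/mol.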